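`CC/[CH:7]=[CH:9]/[CH2:1][O:6][CH:3]=[CH2:4]>>CC[C@@H:7]([CH2:4][CH:3]=[O:6])[CH:9]=[CH2:1]`

`CC(C)(C)/[CH:7]=[CH:9]/[CH2:1][O:6][CH:3]=[CH2:4]>>CC(C)(C)[C@@H:7]([CH2:4][CH:3]=[O:6])[CH:9]=[CH2:1]`

One class holds both reactions shown: taken from left to right as drawn, either one is a Claisen-type [3,3]-sigmatropic rearrangement of an allyl vinyl or allyl aryl ether, sulfide or amine.

The ethyl member and the tert-butyl member differ in one group, the one on C7: an ethyl group in the ethyl member, a tert-butyl group in the tert-butyl member. On the left-hand side of each reaction stands an open-chain ether. O6 links a vinyl unit, C3 and C4 joined by a double bond, to C1, and C1 is bonded to C9, which carries a double bond to C7. On the right-hand side stands an aldehyde with C3 as its carbonyl carbon and O6 as its oxygen. C4 is a methylene between C3 and C7, and C7 also bears a vinyl unit made of C9 and the terminal C1. C4-C7 is a new bond on the right-hand side; O6-C1 is lost. C3-O6 rises to a double bond, C1-C9 rises to a double bond, C4-C3 drops to a single bond and C9-C7 drops to a single bond. The varied group stands directly on C7, an atom whose bonds change. On the left-hand side C7 is a doubly bonded alkene carbon, on the right-hand side a carbon with four different substituents.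

A difference of 1.0 kcal/mol or less is too close to call; above that, the lower reaction energy is the more negative or less positive one; structures are not part of the comparison: reactants and products are the gas-phase ones in both media; right-hand side less left-hand side, taken between the reactant and the product, each at its lowest located minimum: that is either member's reaction energy; neither the kind of energy nor the level changes: each number is an electronic reaction energy at B3LYP-D3(BJ)/def2-SVP.

The reaction energies in the gas phase are -15.3 kcal/mol (the ethyl member) and -13.0 kcal/mol (the tert-butyl member): the ethyl member is lower in reaction energy by 2.3 kcal/mol.

The ethyl member has a reaction energy of -16.7 kcal/mol in a conductor-like polarizable continuum model of acetonitrile, the tert-butyl member one of -14.7 kcal/mol; the difference comes to 2.0 kcal/mol, and the lower value belongs to the ethyl member.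

On paper, the tert-butyl member's reaction forwards and the ethyl member's backwards add up to an exchange, whose energy is the tert-butyl member's reaction energy less the ethyl member's.

From the gas phase to the conductor-like model of acetonitrile, -1.4 kcal/mol is the shift of the ethyl member's reaction energy and -1.7 kcal/mol that of the tert-butyl member's: the difference goes from +2.3 kcal/mol to +2.0 kcal/mol, a change of 0.3 kcal/mol.

The count for this class covers 1,477 pairs built from 1,515 reactions: one reaction energy shifts by 1.1 kcal/mol and a pair's difference by 0.5 kcal/mol (median sizes); in eight pairs out of ten the difference changes by 1.1 kcal/mol at most; of 1,083 pairs with a lower member in the gas phase, that member is still the lower in the conductor-like model of acetonitrile in 952, the other one in none, and the call is too close in 131; this pair was itself counted.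

In the case of one more pair from this class, carry the difference in the gas phase over unchanged; eight times out of ten the difference in the conductor-like model of acetonitrile lies within 1.1 kcal/mol of that; the ranking is kept in 952 of 1,083 ranked pairs; the 0.5 kcal/mol of a difference compares with 1.1 kcal/mol for a reaction energy on its own: at least double; what is measured is the change of medium, not the error of the continuum model.

Carried over unchanged, this pair's difference would be off by 0.3 kcal/mol, within the 1.1 kcal/mol allowed; the ethyl member stays the lower member, in the gas phase and in the conductor-like model of acetonitrile.

How often such an estimate holds was counted on some computed cases of the class; for further cases it may hold less often.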